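Notes to self, ethyl against ethoxy on an alkyne. Read off the drawing first: in `[CH2-:3][N+:7]#[C:1]CC` C1 carries an ethyl group, C3 is a bare methylene end, and N7 stands between them. The alkyne `[CH:4]#[C:9]CC` has a hydrogen on C4 and an ethyl group on C9. The whole step as drawn, with labels: `CC[C:1]#[N+:7][CH2-:3].CC[C:9]#[CH:4]>>CC[C:1]1=[N:7][CH2:3][CH:4]=[C:9]1CC`. C1-C9 forms and C3-C4 forms, so C1 pairs with C9 and C3 pairs with C4. The product `CCC1=CCN=C1CC` has a five-membered ring.

In the other member the alkyne is `[CH:4]#[C:9]OCC`, with ethoxy on C9 and its oxygen bonded directly to that carbon, and the product is `CCOC1=CCN=C1CC`. That is the one change, and it sits right on an atom that gains a bond.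

The forecaster pictured the first molecule as a nucleophilic dipole whose filled orbital would do the main bonding into the empty orbital of the alkyne. It reasoned that the oxygen lone pair of ethoxy would push into the triple bond and raise that empty orbital. It expected a wider orbital gap, a weaker main interaction and a raised barrier. It expected the polarised alkyne to recover some of the loss through the pairing of C1 with C9. It judged that the pairing of C3 with C4 would be a mismatch. The forecaster concluded that the ethyl member would have the lower barrier; it also guessed a size for the gap.

Here the level is ωB97M-V/def2-TZVP//B3LYP-D3(BJ)/def2-SVP in the gas phase, energies are told in electronic energy and a barrier is measured from the separated molecules, save where something else is named. The blind forecast that the ethyl member would have the lower barrier does not hold: the barrier in electronic energy above the separated molecules at ωB97M-V/def2-TZVP//B3LYP-D3(BJ)/def2-SVP in the gas phase for the ethoxy member, 6.9 kcal/mol, is lower than that for the ethyl member, 8.5 kcal/mol. Set side by side, the barrier in electronic energy above the separated molecules at ωB97M-V/def2-TZVP//B3LYP-D3(BJ)/def2-SVP in the gas phase of the ethoxy member lies 1.6 kcal/mol below that of the ethyl member. For the size of the gap, the blind forecast of 2.5 kcal/mol for the gap by which the ethyl member would lie below the other, both barriers taken in electronic energy above the separated molecules at ωB97M-V/def2-TZVP//B3LYP-D3(BJ)/def2-SVP in the gas phase, came out 4.1 kcal/mol too large.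

Now each transition state, bond by bond. Bond orders are Wiberg bond orders in the IAO basis, at B3LYP-D3(BJ)/def2-SVP. The varied group stands on C9. The bond to ask about next is C1-C9, alongside the mean of the two forming bonds. The two members are about the same in the mean share of their change in bond order that the two forming bonds have made and the share of its change in bond order that C1-C9 has made, all at the transition state.

The other forming bond, C3-C4, closes at C4, the alkyne carbon with the hydrogen. Here C3-C4 has covered 20% of the way to its product bond order at the transition state of the ethyl member, and C3-C4 has covered 15% of the way to its product bond order at the transition state of the ethoxy member. C3-C4 and C1-C9 are about equally far along at the transition state of the ethyl member. On how evenly the bonds change, the synchronicity at the transition state of the ethoxy member, 0.85, is smaller than that at the transition state of the ethyl member, 0.96. The transition state is early in both members.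

Where the step ends: the reaction energy in electronic energy between the separate, relaxed molecules of the two sides at ωB97M-V/def2-TZVP//B3LYP-D3(BJ)/def2-SVP in the gas phase for the ethoxy member, -106.6 kcal/mol, is lower than that for the ethyl member, -96.4 kcal/mol. One further pair of barriers closes these notes: the barrier in electronic energy above the separated molecules at B3LYP-D3(BJ)/def2-SVP in the gas phase for the ethoxy member, 4.5 kcal/mol, is lower than that for the ethyl member, 6.1 kcal/mol.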